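The question: what happens in the step `C1C(CC)(CN1c1c(c2n(cc(C(=O)O)c(=O)c2cc1F)C1CC1)F)[OH:4].c1cc(N(C)C)cc[n+:3]1[C:5](C)=O.[O-:1][C:7](C)=O>>C(c1cn(C2CC2)c2c(c(c(cc2c1=O)F)N1CC([O:4][C:5](=O)C)(CC)C1)F)(O)=O.[C:7]([OH:1])(=O)C.c1c(N(C)C)cc[n:3]c1`, and how high is its barrier?

O4-C5 and H4-O1 form, and C5-N3 and O4-H4 break. The step is an acyl transfer from an acyl pyridinium ion to an alcohol, with a carboxylate taking the proton. C5 changes its partner from N3 to O4, and H4 changes its partner from O4 to O1.

In the substrate, O4 is the oxygen of a tertiary alcohol. The alcohol carbon carries an ethyl group and is a member of a four-membered ring that holds one nitrogen. In the acetyl dimethylaminopyridinium, C5 is the carbonyl carbon of the acetyl group and is bonded to N3, the ring nitrogen with the formal positive charge. A dimethylamino group stands on the ring carbon para to N3. In the acetate, O1 carries the formal negative charge and is bonded to C7.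

One pair of yardsticks is C5-N3 measuring 1.45 Å at the reactant end of the path and O4-H4 measuring 1.01 Å at the path's start. The yardsticks for the new bonds are O4-C5 measuring 1.36 Å in the path's last minimum and H4-O1 measuring 0.98 Å at the end of the path.

What lengths do the four bonds take at the transition state, and does H4 stand nearer to O4 or to O1? The geometry has an O4-C5 length of 1.93 Å and H4-O1 at 1.19 Å and C5-N3 at 1.53 Å and O4-H4 at 1.23 Å at the transition state.

What do the bond orders say about the same structure? Here, GFN2-xTB supplied the bond orders, of Wiberg's kind. Around C5 stand a bond order of 0.33 for O4-C5 at the saddle and a bond order of 0.82 for C5-N3. Around H4 the pair is a bond order of 0.37 for O4-H4 and a bond order of 0.46 for H4-O1. On the acetate, O1 is bonded to C7, and that bond has a bond order of 1.31 for C7-O1.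

How high is the step, and where does it come out? On energies, numbers mean gas-phase electronic energy, counted from the minimum on the reactant side; at the reactant end the molecules form one complex. The energies and geometries come from the neural network potential OrbMol v2. The potential aims to copy ωB97M-V with def2-TZVPD. A small network taught on like steps at the potential's target DFT level adjusted the electronic energies and left the geometries unchanged. The computation gives an 8.8 kcal/mol barrier. The balance of the step is a -18.2 kcal/mol reaction energy between the path's two minima, with the products still together as one complex. The barrier counts from a single conformer and arrangement of the partners, and a lower one may exist. Electronic energies contain no zero-point energy, and a hydrogen moves in this step. At the end of this path the pyridine has left the carbon; a shallow tetrahedral adduct on the way is not ruled out at the reference level.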